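Start with what is drawn. The diene `[CH2:6]=[CH:8]/[CH:4]=[CH:5]/C` carries a methyl group on C5, while its other end, C6, is a plain methylene carbon. The inner carbons C4 and C8 bear only hydrogen. The partner `C[N:3]=[O:2]` is small: a nitrogen-oxygen double bond, N3-O2, with a methyl group on N3 and nothing on O2.

The product `C[C@H:5]1[CH:4]=[CH:8][CH2:6][N:3](C)[O:2]1` is a six-membered ring. To get there, C6-N3 forms and C5-O2 forms, so the oxygen ends up on the methyl-bearing carbon and the nitrogen on the methylene end. Inside the old diene, C6-C8 drops to a single bond and C4-C5 drops to a single bond, while C8-C4 rises to a double bond. N3-O2 drops to a single bond and stays in the product ring.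

At the saddle point the reacting atoms form a ring of six atoms, and the approach is endo. The saddle point and the minima on both sides were optimised at B3LYP-D3(BJ)/def2-SVP; each other level named below is a single point on those structures.

What does a chemist who wants to quote a barrier for this step need to ask? How high is it at the level of the geometries, what do the other two levels give, and how far do their numbers lie from that of the geometries' own level?

A word on conventions: what follows is electronic energy at B3LYP-D3(BJ)/def2-SVP in the gas phase wherever nothing else is named, with each barrier counted from the separated molecules.

For this cycloaddition, the barrier in electronic energy above the separated molecules in the gas phase, always with the saddle point and the minima on both sides as optimised at B3LYP-D3(BJ)/def2-SVP, comes to 3.7 kcal/mol at B3LYP-D3(BJ)/def2-SVP, 10.1 kcal/mol at B3LYP/def2-SVP and 8.9 kcal/mol at ωB97X-D/def2-SVP.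

The energy of the whole step comes next. At the level of the geometries the calculation finds a reaction energy in electronic energy between the separate, relaxed molecules of the two sides at B3LYP-D3(BJ)/def2-SVP in the gas phase that comes to -36.3 kcal/mol. The single points give a reaction energy in electronic energy between the separate, relaxed molecules of the two sides at B3LYP/def2-SVP//B3LYP-D3(BJ)/def2-SVP in the gas phase that comes to -31.0 kcal/mol. The third value is a reaction energy in electronic energy between the separate, relaxed molecules of the two sides at ωB97X-D/def2-SVP//B3LYP-D3(BJ)/def2-SVP in the gas phase that comes to -41.1 kcal/mol.

Now the differences between barriers, in the same order of levels. In electronic energy in the gas phase, the change from B3LYP-D3(BJ)/def2-SVP to B3LYP/def2-SVP//B3LYP-D3(BJ)/def2-SVP raises the barrier, counted from the separated molecules, by 6.4 kcal/mol. In electronic energy in the gas phase, the change from B3LYP-D3(BJ)/def2-SVP to ωB97X-D/def2-SVP//B3LYP-D3(BJ)/def2-SVP raises the barrier, counted from the separated molecules, by 5.2 kcal/mol.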